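A first glance goes to the drawing: `CC[C:2]([C:8](C)=[CH2:9])=[CH2:3].FC(F)C[CH:7]=[O:4]>>CC[C:2]1=[C:8](C)[CH2:9][O:4][C@H:7](CC(F)F)[CH2:3]1`. The forecaster thought at once of the aldehyde carbon C7 as the end that would receive the diene.

The step drawn here, read from left to right, is a hetero-Diels-Alder reaction of a diene with a heterodienophile. Partner A is `[CH2:9]=[C:8](C)[C:2](=[CH2:3])CC`, which bears C2, C3, C8 and C9, and partner B is `[O:4]=[CH:7]CC(F)F`, which bears O4 and C7.

Read off the drawing, C3 and C9 are the two methylene ends of the diene, the ethyl group stands on C2 and the methyl group on C8. C7 carries a two-carbon chain ending in the difluoromethyl group. Two bonds form, C3-C7 and C9-O4, and they close a six-membered ring with one oxygen in it. C2-C8 rises to a double bond, and C3-C2, C8-C9 and C7-O4 each drop to a single bond.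

The forecaster reasoned that the difluoromethyl group one carbon away from C7 would pull electron density and make C7 a better acceptor. It reasoned that the ethyl and methyl groups would push density out to the diene ends. The forecaster concluded that the carbon-carbon bond should therefore be the shorter of the two forming bonds at the transition state, with the carbon-oxygen bond trailing at a clearly greater distance. It pictured the diene end attacking C7 and the oxygen closing in behind.

For the height of the barrier, the forecaster argued that a carbonyl group should be a poorer partner than an alkene. It reasoned that the diene would also have to pay for reaching the s-cis form with its two inner substituents. Both costs should put the barrier above that of an all-carbon cycloaddition. The forecaster concluded that the transition state would be central, with the ring partly formed and the diene midway to the product.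

Now to the calculation. For the energies, unless the sentence names something else, read every energy as electronic energy at ωB97M-V/def2-TZVP on geometries from B3LYP-D3(BJ)/def2-SVP in the gas phase and every barrier as measured from the separated molecules. Across the whole step the calculation has a -31.5 kcal/mol reaction energy between the separate, relaxed molecules of the two sides, in electronic energy at ωB97M-V/def2-TZVP//B3LYP-D3(BJ)/def2-SVP in the gas phase. On the way there the step has to pass a 24.1 kcal/mol barrier above the separated molecules, in electronic energy at ωB97M-V/def2-TZVP//B3LYP-D3(BJ)/def2-SVP in the gas phase. The blind forecast of 27.0 kcal/mol for the barrier in electronic energy above the separated molecules at ωB97M-V/def2-TZVP//B3LYP-D3(BJ)/def2-SVP in the gas phase came out 2.9 kcal/mol too high.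

The saddle point itself has a single imaginary frequency of 554i cm-1. Its geometry comes next, one forming bond at a time. The optimised structure has C3-C7 measuring 2.01 Å at the transition state, on the way to C3-C7 measuring 1.53 Å at the product end of the path. The blind forecast of 2.08 Å for C3-C7 at the transition state came out 0.07 Å too long, which counts as a hit.

The oxygen end of the new ring shows C9-O4 measuring 2.10 Å, on the way to C9-O4 measuring 1.41 Å at the product end of the path. The blind forecast of 2.30 Å for C9-O4 at the transition state came out 0.20 Å too long.

The motion over the saddle point divides between the two contacts: C3-C7 makes up 70% of the stretching of the two forming bonds in the imaginary mode, and C9-O4 makes up 30% of the stretching of the two forming bonds in the imaginary mode. For the frontier orbitals of the separate molecules, the gap from the HOMO of partner B to the LUMO of partner A at B3LYP-D3(BJ)/def2-SVP, 7.2 eV, is larger than the gap from the HOMO of partner A to the LUMO of partner B at B3LYP-D3(BJ)/def2-SVP, 5.2 eV.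

Turning from distances to electrons, by bond order is meant the Wiberg bond order in the IAO basis, by charge the IAO charge, at B3LYP-D3(BJ)/def2-SVP. Between the two molecules, partner A has given up 0.25 e of charge at the transition state, and partner B has taken up 0.25 e of charge at the transition state. The bond order of C3-C7 at the transition state, 0.50, is larger than that of C9-O4, 0.32. The bonds of the old frameworks stand in between their drawn forms, with a C2-C8 bond order of 1.34 at the transition state and a C3-C2 bond order of 1.38. The other two show a C8-C9 bond order of 1.49 and a C7-O4 bond order of 1.43.

Counted as progress, C3-C7 has made 50% of its change in bond order, and C9-O4 has made 33% of its change in bond order. On average the two forming bonds stand at 41% of their change in bond order. The calculation also reports a synchronicity of 0.80 at the transition state. The path has a single stage.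

As for where the transition state stands on the path, the blind forecast that the transition state would be central holds: the transition state is central.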